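In the azide `CC[N:2]=[N+:1]=[N-:9]` an ethyl group sits on N2 of the chain of nitrogen atoms N2, N1 and N9, while the terminal atom N9 bears no group. In the alkyne `[CH:3]#[C:7]Cc1ccoc1` the terminal carbon C3 carries a hydrogen, and C7 carries a methylene group that links it to a furan ring. The reaction as drawn is `CC[N:2]=[N+:1]=[N-:9].c1cc(C[C:7]#[CH:3])co1>>CC[n:2]1[n:1][n:9][c:7](Cc2ccoc2)[cH:3]1`. Two bonds form, N2-C3 and N9-C7, and none of the drawn bonds breaks. Each new bond therefore joins one atom that carries a group to one that carries none: N2-C3 has the group on its nitrogen atom, and N9-C7 has the methylene group on its carbon atom. The product keeps all five reacting atoms in one five-membered ring, with N2 bonded to C3 and N9 bonded to C7. At the transition state of the ethyl member and of the methyl member, the reacting atoms form a ring of five atoms.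

The alkyne stays the same through the series, and the only change is the group on N2. That position is directly on a reacting atom, and the group stays attached there from azide to product. Besides the ethyl azide, the series holds the vinyl azide `C=C[N:2]=[N+:1]=[N-:9]`, the methyl azide `C[N:2]=[N+:1]=[N-:9]` and the allyl azide `C=CC[N:2]=[N+:1]=[N-:9]`. In all four, N2 is bonded to a carbon atom of the group. The drawn structures divide them by the place of a carbon-carbon double bond. The ethyl and methyl groups have single bonds alone. In the vinyl group the carbon on N2 is itself part of a double bond, and in the allyl group a methylene carbon stands between N2 and the double bond. Two questions are open. How high is the barrier for each group, and which other quantity changes from member to member along with it?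

The setting, unless another is named: electronic energy, ωB97M-V/def2-TZVP//B3LYP-D3(BJ)/def2-SVP, the gas phase, with a barrier measured from the separated molecules. The ethyl azide meets the alkyne with a barrier of 19.4 kcal/mol in electronic energy above the separated molecules at ωB97M-V/def2-TZVP//B3LYP-D3(BJ)/def2-SVP in the gas phase for the ethyl member. Setting the vinyl group beside the methyl group, the barrier in electronic energy above the separated molecules at ωB97M-V/def2-TZVP//B3LYP-D3(BJ)/def2-SVP in the gas phase for the methyl member, 19.3 kcal/mol, is lower than that for the vinyl member, 20.4 kcal/mol. The allyl azide comes out with a barrier of 19.4 kcal/mol in electronic energy above the separated molecules at ωB97M-V/def2-TZVP//B3LYP-D3(BJ)/def2-SVP in the gas phase for the allyl member. Across the four azides the calculation spans a range of 1.1 kcal/mol between the lowest and the highest value of the barrier in electronic energy above the separated molecules at ωB97M-V/def2-TZVP//B3LYP-D3(BJ)/def2-SVP in the gas phase in the series.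

The first quantity to set beside these barriers is the reaction energy, taken from the two sides of the drawn equation. The products include `CC[n:2]1[cH:3][c:7](Cc2ccoc2)[n:9][n:1]1` and `C=C[n:2]1[cH:3][c:7](Cc2ccoc2)[n:9][n:1]1`, which differ only in the group on N2. In rising order of the reaction energy in electronic energy between the separate, relaxed molecules of the two sides at ωB97M-V/def2-TZVP//B3LYP-D3(BJ)/def2-SVP in the gas phase: the methyl member, -77.1 kcal/mol, and the ethyl member, -76.8 kcal/mol, and the allyl member, -76.5 kcal/mol, about the same; the vinyl member, -74.0 kcal/mol.

The next quantity is a distance at the transition state. How far apart are the atoms of each new bond? For the new bond at N9, in rising order of the length of N9-C7 at the transition state: the vinyl member, 2.15 Å; the allyl member, 2.20 Å, and the methyl member, 2.20 Å, and the ethyl member, 2.21 Å, about the same. The other new bond joins the carbon C3 to N2, the atom that carries the varied group. In the vinyl azide, N9-C7 at the transition state of the vinyl member, 2.15 Å, is shorter than N2-C3, 2.22 Å. The remaining three azides show N2-C3 measuring 2.19 Å at the transition state of the methyl member, N2-C3 measuring 2.19 Å at the transition state of the ethyl member and N2-C3 measuring 2.19 Å at the transition state of the allyl member.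

Distances alone leave the bonding itself open, and the same two bonds can also be followed through their bond orders. Bond orders are Wiberg bond orders in the IAO basis, at B3LYP-D3(BJ)/def2-SVP. How evenly do the two new bonds change in each member? The saturated groups give a synchronicity of 0.98 at the transition state of the methyl member and a synchronicity of 0.97 at the transition state of the ethyl member. The two groups with a double bond give a synchronicity of 0.97 at the transition state of the vinyl member and a synchronicity of 0.99 at the transition state of the allyl member. The vinyl member, with its two distinct distances, is the one to look at closely, and there at the transition state of the vinyl member, N9-C7 and N2-C3 are about equally far along. How far have the new bonds come in that member? There, on average the two forming bonds stand at 22% of their change in bond order at the transition state of the vinyl member. For the series as a whole, the transition state is early in all four members.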